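`COc1ccc([C:1](=[O:9])[CH:6]=[C:7]=[O:4])cc1.[CH:8]#[CH:2]>>COc1ccc(-[c:1]2[o:9][cH:8][cH:2][c:7](=[O:4])[cH:6]2)cc1`

`CC(=O)OC[C:1](=[O:9])[CH:6]=[C:7]=[O:4].[CH:8]#[CH:2]>>CC(=O)OC[c:1]1[o:9][cH:8][cH:2][c:7](=[O:4])[cH:6]1`

The two reactions shown share their class: either one, taken from left to right as drawn, is a [4+2] cycloaddition of an alpha-oxoketene with an alkyne to a 4H-pyran-4-one.

One group separates the two reactions: the substituent on C1, a 4-methoxyphenyl ring in the 4-methoxyphenyl member and an acetoxymethyl chain in the acetoxymethyl member. The left-hand side of each holds an alpha-oxoketene and the alkyne, plain acetylene with C8 and C2 as its two carbons. In the alpha-oxoketene, C1 carries the ketone oxygen O9 and is joined to C6, and C6 is joined to the ketene carbon C7, which bears O4. The right-hand side of each holds one molecule, with a six-membered ring of C1, O9, C8, C2, C7 and C6. Two bonds are new there, O9-C8 and C7-C2, and no link between two atoms is gone. O9-C1 drops to a single bond, C6-C7 drops to a single bond, and C1-C6 rises to a double bond. C8-C2 drops from a triple to a double bond. The changed group sits directly on C1 on both sides, an atom whose bonds change: C1 is the ketone carbon on the left and the ring carbon between O9 and C6 on the right. In the 4-methoxyphenyl member a benzene ring carbon is attached to C1, with the methoxy group para to it; in the acetoxymethyl member a methylene carbon is attached to C1, and that carbon bears the acetoxy oxygen.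

The four numbers rest on the structures optimised at B3LYP-D3(BJ)/def2-SVP; lower means more negative or less positive, and a lower member is named only where the two differ by more than 1.0 kcal/mol; a reaction energy is, for both members, the difference between the separate, relaxed molecules of the two sides, left-hand side subtracted from right-hand side; the reaction energies compared are electronic ones, for the gas phase.

The 4-methoxyphenyl member has a reaction energy of -59.3 kcal/mol at B3LYP/def2-SVP, the acetoxymethyl member one of -57.5 kcal/mol, so that the 4-methoxyphenyl member lies 1.8 kcal/mol lower.

At B3LYP-D3(BJ)/def2-SVP the 4-methoxyphenyl member shows a reaction energy of -64.1 kcal/mol, the acetoxymethyl member one of -61.4 kcal/mol: a difference of 2.7 kcal/mol, and the 4-methoxyphenyl member lies lower.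

The acetoxymethyl member's reaction energy less the 4-methoxyphenyl member's equals the energy of an exchange on paper, in which the acetoxymethyl member's reaction runs forwards and the 4-methoxyphenyl member's backwards.

On going from B3LYP/def2-SVP to B3LYP-D3(BJ)/def2-SVP the reaction energy of the 4-methoxyphenyl member shifts by -4.8 kcal/mol, the one of the acetoxymethyl member by -3.9 kcal/mol; the difference between the two changes by 0.9 kcal/mol, from +1.8 kcal/mol to +2.7 kcal/mol.

In this class, where 333 pairs of 229 reactions are counted, a reaction energy shifts by 6.0 kcal/mol in the median, a difference by 0.3 kcal/mol (sizes only); eight in ten differences change by 0.9 kcal/mol at most; 228 pairs can be ranked at B3LYP/def2-SVP, and at B3LYP-D3(BJ)/def2-SVP the ranking is unchanged in 212, reversed in none and lost, as too close, in 16; that count includes this pair.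

For one more pair from the class, no correction is applied: the difference at B3LYP/def2-SVP is taken over at B3LYP-D3(BJ)/def2-SVP, and eight times out of ten that misses by 0.9 kcal/mol or less; the lower member stays the lower in 212 of 228 pairs that can be ranked; the 0.3 kcal/mol of a difference compares with 6.0 kcal/mol for a reaction energy on its own: at least double; what is measured is the change of level, not the error of either level.

For this pair the rule is off by 0.9 kcal/mol, a miss within the 0.9 kcal/mol that covers eight pairs in ten; the ranking is the same both times: the 4-methoxyphenyl member lies lower at B3LYP/def2-SVP and at B3LYP-D3(BJ)/def2-SVP.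

How often such an estimate holds was counted on some computed cases of the class; for further cases it may hold less often.

On the same geometries the more reliable ωB97M-V/def2-TZVP gives reaction energies of -56.6 kcal/mol for the 4-methoxyphenyl member and -56.4 kcal/mol for the acetoxymethyl member. By those values the two reaction energies are too close to rank.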